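A: Begin with what the forecaster could see. It had the drawn ring `C[c:3]1[n:5][o:9][c:4](=O)[o:8]1`, the two fragments `C[C:3]#[N+:5][O-:9]` and `O=[C:4]=[O:8]`, the list of bonds that change, and the method. It had no energy, no length and no bond order from any calculation.

B: What do the drawings alone say?

A: A ring of five atoms opens. C3 carries the methyl group and is joined to N5 and O8. C4 carries the outer oxygen and is joined to O8 and O9. O9-C4 breaks and C3-O8 breaks. No new bond forms between the fragments, and both fragments are closed-shell molecules.

B: How did the forecaster get from there to a barrier?

A: The forecaster reasoned that the cost should be the loosening of two ring bonds. It thought that this cost would be repaid only in part at the transition state by the tightening carbon-nitrogen bond and by the double bond that C4 acquires. The forecaster argued that the release of carbon dioxide should help, so it expected a moderate climb for a ring opening of this kind.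

B: And the two lengths?

A: The forecaster reasoned that O9-C4 would be the weak link, since it pictured an acyl-oxygen bond to an oxygen that sits on nitrogen. It expected O9-C4 to be stretched further than C3-O8 at the transition state. The forecaster thought that C3-O8 would hold on until the triple bond had developed.

B: Where on the path did it put the saddle point?

A: The forecaster assumed that ring bonds would be traded for a costly dipole. It guessed that the transition state would be central.

B: Now the calculation. What geometry does it find?

A: The ring starts with O9-C4 measuring 1.36 Å at the reactant end of the path and C3-O8 measuring 1.36 Å. At the saddle point the calculation gives lengths of 1.84 Å for O9-C4 and 2.03 Å for C3-O8 at the transition state, and the mode that carries the ring apart has a single imaginary frequency of 540i cm-1.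

B: Does that mode belong to one of the two bonds?

A: On that, of the stretching of the two breaking bonds in the imaginary mode, O9-C4 makes up 50%. As for the course of the opening, along the path the bonds change in one stage.

B: And the bond orders?

A: A word on definitions: the charges are IAO charges and the bond orders are of Wiberg's kind, in the IAO basis, at B3LYP-D3(BJ)/def2-SVP. The calculation gives a bond order of 0.41 for O9-C4 at the transition state and a bond order of 0.28 for C3-O8. The bonds that stay in the fragments show a bond order of 2.19 for C3-N5, a bond order of 1.58 for C4-O8 and a bond order of 1.24 for N5-O9.

B: How far along is the opening overall?

A: By the calculation, on average the two breaking bonds stand at 68% of their change in bond order. It also gives a synchronicity of 0.91 at the transition state.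

B: Do the oxygens that let go pick up charge?

A: For O8 the calculation gives a charge of -0.30 e on O8 at the reactant end of the path and a charge of -0.41 e on O8 at the transition state. For O9 it gives a charge of -0.21 e on O9 at the reactant end of the path and a charge of -0.32 e on O9 at the transition state.

B: Then the energies. On what footing?

A: The convention is this: what follows is electronic energy at ωB97M-V/def2-TZVP on geometries from B3LYP-D3(BJ)/def2-SVP in the gas phase wherever nothing else is named, with each barrier counted from the minimum at the reactant end of the path. The calculation gives a barrier of 51.4 kcal/mol in electronic energy above the minimum at the reactant end of the path at ωB97M-V/def2-TZVP//B3LYP-D3(BJ)/def2-SVP in the gas phase. Across the whole step it gives a reaction energy of 21.8 kcal/mol in electronic energy between the minima at the two ends of the path at ωB97M-V/def2-TZVP//B3LYP-D3(BJ)/def2-SVP in the gas phase.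

B: Take the guesses one at a time, the height to begin with.

A: On the height, the blind forecast of 33.0 kcal/mol for the barrier in electronic energy above the minimum at the reactant end of the path at ωB97M-V/def2-TZVP//B3LYP-D3(BJ)/def2-SVP in the gas phase came out 18.4 kcal/mol too low.

B: The place of the saddle point?

A: On that point, the blind forecast that the transition state would be central does not hold: this is a late transition state.

B: The bond at the carbonyl carbon?

A: There the blind forecast of 2.05 Å for O9-C4 at the transition state came out 0.21 Å too long.

B: And the bond at the methyl-bearing carbon?

A: There the forecast of 1.95 Å for C3-O8 came out 0.08 Å too short, which counts as a hit.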